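`[CH2:5]=[CH:9][CH:7]=[CH2:4].FC(F)[CH:1]=[O:2]>>FC(F)[C@@H:1]1[CH2:5][CH:9]=[CH:7][CH2:4][O:2]1`

`O=[N+]([O-])/[CH:5]=[CH:9]/[CH:7]=[CH2:4].FC(F)[CH:1]=[O:2]>>O=[N+]([O-])[C@@H:5]1[CH:9]=[CH:7][CH2:4][O:2][C@@H:1]1C(F)F`

The pair shown is made of two reactions of a single class: each time, from left to right as drawn, a hetero-Diels-Alder reaction of a diene with a heterodienophile.

One change separates the two drawings: a hydrogen on C5 in the hydrogen member is a nitro group in the nitro member. The left-hand side of each reaction holds two molecules. One is the diene, with C5 and C4 as its ends and C9 and C7 as its inner carbons. The other is an aldehyde, whose carbonyl carbon C1 carries a difluoromethyl group and whose carbonyl oxygen is O2. The right-hand side of each holds one molecule, a ring of six atoms: C1, C5, C9, C7, C4 and O2. For both members, C5-C1 forms and C4-O2 forms; these two new bonds close the ring. Three double bonds of the left-hand side are gone: C5-C9 drops to a single bond, C7-C4 drops to a single bond, and C1-O2 drops to a single bond. C9-C7 rises to a double bond. The nitro group stands directly on C5, an atom whose bonds change. On the left-hand side, C5 is an end of the diene; on the right-hand side, it is a ring atom joined to C1 and C9, and it still carries the nitro group.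

Lower means further towards the negative; at 1.0 kcal/mol or less apart, two reaction energies are too close to call; reactants and products keep the structures optimised at B3LYP-D3(BJ)/def2-SVP, at whichever level their energy is computed; a reaction energy is, for both members, the difference between the separate, relaxed molecules of the two sides, left-hand side subtracted from right-hand side; neither the kind of energy nor the medium changes: each number is an electronic reaction energy in the gas phase.

At B3LYP-D3(BJ)/def2-SVP the hydrogen member shows a reaction energy of -33.9 kcal/mol, the nitro member one of -30.5 kcal/mol; the hydrogen member's reaction energy is the lower of the two, by 3.4 kcal/mol.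

The reaction energies at ωB97M-V/def2-TZVP are -33.9 kcal/mol (the hydrogen member) and -31.2 kcal/mol (the nitro member); the two differ by 2.7 kcal/mol, with the hydrogen member the lower.

The nitro member's reaction energy less the hydrogen member's equals the energy of an exchange on paper, in which the nitro member's reaction runs forwards and the hydrogen member's backwards.

The shifts from B3LYP-D3(BJ)/def2-SVP to ωB97M-V/def2-TZVP are 0.0 kcal/mol (the hydrogen member) and -0.7 kcal/mol (the nitro member); with its sign, the difference is +3.4 kcal/mol before and +2.7 kcal/mol after the change, 0.7 kcal/mol apart.

Within the class (1,499 counted pairs from 1,358 reactions), by size, reaction energies shift by 1.3 kcal/mol in the median and differences change by 0.5 kcal/mol; eight in ten differences change by no more than 1.3 kcal/mol; for the 1,075 pairs that can be ranked at B3LYP-D3(BJ)/def2-SVP, the ranking at ωB97M-V/def2-TZVP is the same in 960, reversed in 2 and too close to call in 113; this pair is one of the pairs counted for the class.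

If a pair is a new one of this class, take the difference as it stands at B3LYP-D3(BJ)/def2-SVP and use that value at ωB97M-V/def2-TZVP: eight pairs out of ten stay within 1.3 kcal/mol; the lower member stays the lower in 960 of 1,075 pairs that can be ranked; single reaction energies are shifted at least twice as much, 1.3 kcal/mol against 0.5 kcal/mol in the median; whether either level is right in itself, these counts do not say.

The rule, applied to this pair, misses by 0.7 kcal/mol, within the 1.3 kcal/mol allowed; the ranking is the same both times: the hydrogen member lies lower at B3LYP-D3(BJ)/def2-SVP and at ωB97M-V/def2-TZVP.

How often such an estimate holds was counted on some computed cases of the class; for further cases it may hold less often.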